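`c1cc[c:6]([O:7]/[CH:1]=[N:9]/c2ccoc2)cc1`

A: A phenyl ring sits on O7, and O7 sits on C1, a carbon with one hydrogen and a double bond to N9. N9 carries a furan ring. The step as drawn is `c1cc[c:6]([O:7]/[CH:1]=[N:9]/c2ccoc2)cc1>>c1cc[c:6]([N:9](c2ccoc2)[CH:1]=[O:7])cc1`.

B: Which bonds change?

A: C6-N9 forms and C6-O7 breaks, which moves the phenyl ring from oxygen to nitrogen. O7-C1 rises to a double bond and C1-N9 drops to a single bond.

B: Does the step have a name?

A: The step drawn here, read from left to right, is a Chapman rearrangement.

B: What would the structures lead one to expect for the climb?

A: The forecaster reasoned that C6 would be only weakly electrophilic with no withdrawing substituent on the phenyl ring. It expected negative charge on that ring to be poorly stabilized. The forecaster thought the approach of N9 to C6 would be awkward. Those features were expected to push the barrier up.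

B: And the energy of the whole step?

A: The forecaster reasoned that the amide would be more stable than the imidate. It also judged the new aryl-nitrogen bond to be more robust than the aryl-oxygen bond lost. The step should therefore run downhill.

B: Then let us fix the terms and take the climb.

A: What follows is electronic energy at ωB97M-V/def2-TZVP on geometries from B3LYP-D3(BJ)/def2-SVP in the gas phase wherever nothing else is named, with each barrier counted from the reactant at its lowest located minimum. On that footing the calculation finds a barrier of 45.1 kcal/mol in electronic energy above the reactant at its lowest located minimum at ωB97M-V/def2-TZVP//B3LYP-D3(BJ)/def2-SVP in the gas phase. The blind forecast of 38.0 kcal/mol for the barrier in electronic energy above the reactant at its lowest located minimum at ωB97M-V/def2-TZVP//B3LYP-D3(BJ)/def2-SVP in the gas phase lies 7.1 kcal/mol under the calculated value.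

B: What happens to that figure as we go beyond bare electronic energy?

A: Zero-point energy brings a barrier of 43.3 kcal/mol in electronic energy with zero-point energy above the reactant at its lowest located minimum at ωB97M-V/def2-TZVP//B3LYP-D3(BJ)/def2-SVP in the gas phase. Enthalpy gives a barrier of 43.2 kcal/mol in enthalpy above the reactant at its lowest located minimum at ωB97M-V/def2-TZVP//B3LYP-D3(BJ)/def2-SVP in the gas phase. Free energy gives a barrier of 43.0 kcal/mol in free energy (harmonic, 1 atm) above the reactant at its lowest located minimum at ωB97M-V/def2-TZVP//B3LYP-D3(BJ)/def2-SVP in the gas phase. The Grimme treatment of low modes gives a barrier of 43.3 kcal/mol in free energy (low modes after Grimme, 1 atm) above the reactant at its lowest located minimum at ωB97M-V/def2-TZVP//B3LYP-D3(BJ)/def2-SVP in the gas phase.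

B: And what is a standard state?

A: The standard state of a free energy for dissolved species is the reference concentration at which each species is counted. Harmonic modes on that footing give a barrier of 43.0 kcal/mol in free energy (harmonic, 1 M) above the reactant at its lowest located minimum at ωB97M-V/def2-TZVP//B3LYP-D3(BJ)/def2-SVP in the gas phase. With Grimme's low modes we reach a barrier of 43.3 kcal/mol in free energy (low modes after Grimme, 1 M) above the reactant at its lowest located minimum at ωB97M-V/def2-TZVP//B3LYP-D3(BJ)/def2-SVP in the gas phase.

B: Now hold the structures and change the method.

A: Keeping the structures of the saddle point and of the minima on both sides as B3LYP-D3(BJ)/def2-SVP gave them, the barrier in electronic energy above the reactant at its lowest located minimum in the gas phase is 45.4 kcal/mol at B3LYP-D3(BJ)/def2-SVP, 43.3 kcal/mol at B3LYP-D3(BJ)/def2-TZVP, 50.1 kcal/mol at M06-2X/6-31G(d), 45.4 kcal/mol at ωB97X-D/6-311+G(d,p) and 45.1 kcal/mol at ωB97M-V/def2-TZVP. Set against the geometry's own level, in electronic energy in the gas phase, the change from B3LYP-D3(BJ)/def2-SVP to B3LYP-D3(BJ)/def2-TZVP//B3LYP-D3(BJ)/def2-SVP lowers the barrier, counted from the reactant at its lowest located minimum, by 2.1 kcal/mol. Next, in electronic energy in the gas phase, the change from B3LYP-D3(BJ)/def2-SVP to M06-2X/6-31G(d)//B3LYP-D3(BJ)/def2-SVP raises the barrier, counted from the reactant at its lowest located minimum, by 4.7 kcal/mol. Finally, in electronic energy in the gas phase, the change from B3LYP-D3(BJ)/def2-SVP to ωB97X-D/6-311+G(d,p)//B3LYP-D3(BJ)/def2-SVP moves the barrier, counted from the reactant at its lowest located minimum, by 0.0 kcal/mol, which counts as about the same.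

B: Where does the step lead?

A: The step has a reaction energy in electronic energy between the minima at the two ends of the path at ωB97M-V/def2-TZVP//B3LYP-D3(BJ)/def2-SVP in the gas phase that comes to -17.2 kcal/mol. The path has a reaction energy in electronic energy between the minima at the two ends of the path at B3LYP-D3(BJ)/def2-SVP in the gas phase that comes to -16.5 kcal/mol. The two sides have a reaction energy in electronic energy between the separate, relaxed molecules of the two sides at ωB97M-V/def2-TZVP//B3LYP-D3(BJ)/def2-SVP in the gas phase that comes to -20.0 kcal/mol. The blind forecast of -20.0 kcal/mol for the reaction energy in electronic energy between the separate, relaxed molecules of the two sides at ωB97M-V/def2-TZVP//B3LYP-D3(BJ)/def2-SVP in the gas phase is exactly the calculated value and counts as a hit.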